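`CC(=O)[N-:7][N+:2](C)=[CH2:6].c1csc([C:1]#[CH:5])c1`

Four bonds matter on this drawing, C6-C1, N7-C5, C6-N2 and C1-C5: `CC(=O)[N-:7][N+:2](C)=[CH2:6].c1csc([C:1]#[CH:5])c1>>CC(=O)[N:7]1[N:2](C)[CH2:6][C:1](c2cccs2)=[CH:5]1`. The step drawn here, read from left to right, is a 1,3-dipolar cycloaddition of an azomethine imine to an alkyne.

Take the left-hand partner, `[CH2:6]=[N+:2](C)[N-:7]C(C)=O`. C6 is a methylene end with two hydrogens, and it is double-bonded to N2. N2 carries a methyl group and the formal positive charge, and it is singly bonded to N7. N7 carries the formal negative charge and an acetyl group. The reacting ends of this three-atom stretch are C6 and N7, with N2 in the middle. The other partner, `[CH:5]#[C:1]c1cccs1`, is an alkyne whose triple bond runs from C1 to C5. C5 is the end of the molecule and bears one hydrogen. C1 bears a thiophene ring, joined through the ring carbon next to sulfur.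

Now the bookkeeping. Two bonds form: C6-C1 and N7-C5. Note the way round: the methylene carbon ends up on the carbon that bears the thiophene ring, and the nitrogen with the acetyl group ends up on the carbon that bears the hydrogen. C6-N2 drops to a single bond. C1-C5 drops to a double bond. The formal charges on N2 and N7 are gone in the drawn product, `CC(=O)N1C=C(c2cccs2)CN1C`.

That product is neutral and has a five-membered ring of two nitrogens and three carbons. Walking around it by label, the path goes from N7 to N2, from N2 to C6, from C6 to C1, from C1 to C5, and from C5 back to N7. Every group stays where it stood: the acetyl group on N7, the methyl group on N2, the thiophene ring on C1, the single hydrogen on C5 and two hydrogens on C6. On the alkyne side, then, C1 has the thiophene ring and C5 has a hydrogen. On the other side, C6 has hydrogens alone, while N7 has the acetyl group and its neighbour N2 has the methyl group.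

How far have C6-C1 and N7-C5 come at the saddle point, and where does that stand among steps of the same class?

A bond's progress is the share made of its change in Wiberg bond order from end to end of the path; the energies, electronic, in the gas phase, at B3LYP-D3(BJ)/def2-SVP, count from the complex of the two partners. The barrier comes to 10.5 kcal/mol, the reaction energy to -60.4 kcal/mol. The saddle point has C6-C1 at 2.41 Å (bond order 0.24) and N7-C5 at 2.19 Å (bond order 0.28). There the two forming bonds have come 24% of their way on the mean; in its class, 57 steps computed alike, the median is 24% and eight of ten lie between 23% and 26%: this step lies at that median. Cut in two at their median reaction energy, -58.7 kcal/mol, these steps part so: the more downhill half has its saddle points at a median of 24%, the other half at 25%: in this class the two halves do not part clearly; this step is of the more downhill half. Its class beside two others computed alike, in the order of their median reaction energies; each gives that median and the median of how far the bonds have come at the saddle points: this step's own class, 57 steps: -58.7 kcal/mol, 24%; 657 steps of the kind a 1,3-dipolar cycloaddition of a diazo compound to an alkene: -23.3 kcal/mol, 34%; 44 steps of the kind a loss of carbon dioxide from a 1,3,4-oxathiazol-2-one to a nitrile sulfide: +8.6 kcal/mol, 62%. At the more reliable ωB97M-V/def2-TZVP the median reaction energy for the 1,3-dipolar cycloaddition of a diazo compound to an alkene would be about -31 kcal/mol in place of -23.3 kcal/mol. At ωB97M-V/def2-TZVP the median reaction energy for the loss of carbon dioxide from a 1,3,4-oxathiazol-2-one to a nitrile sulfide would be about +18 kcal/mol in place of +8.6 kcal/mol.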